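The reactant is a secondary formamide whose nitrogen carries a methine carbon bearing a methyl group and an isopropenyl group; the product is drawn as an isopropenyl ether of a formimidate, with a positive formal charge on nitrogen and a negative one on the neighbouring carbon.

`C=[C:3](C)[CH:9](C)[NH:8][CH:5]=[O:4]>>C=[C:3](C)[O:4]/[CH:5]=[NH+:8]\[CH-:9]C`

As drawn, C3-O4 forms and C9-C3 breaks, and the isopropenyl group passes from carbon to the formyl oxygen.

In the order reactant end of the path, transition state, product end, the bonds that change have these Wiberg orders (IAO basis, at B3LYP-D3(BJ)/def2-SVP): C3-O4 0.01, 0.77, 1.01; C9-C3 0.99, 0.36, 0.01; C9-N8 0.96, 1.08, 1.37; C5-O4 1.74, 1.22, 1.00. In the drawing, C5-N8 also changes, from a single to a double bond.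

A synchronicity of 1 would mean that the bonds that form or break (C3-O4 and C9-C3) have all gone through the same share of their change in bond order at the transition state; it is 0.91, and the bonds that only change their order are not counted in it.

In e, and once more in the order reactant end of the path, transition state, product end, the labelled atoms bear these IAO charges, at B3LYP-D3(BJ)/def2-SVP: C9 0.01, -0.23, -0.21; C3 0.03, 0.19, 0.22; O4 -0.47, -0.32, -0.32; C5 0.30, 0.17, -0.07; N8 -0.33, -0.19, -0.11.

C9 is the methine carbon between the amide nitrogen and the isopropenyl group, and the product drawing gives it the negative formal charge. In the calculation, the largest shift toward negative charge among the labelled atoms on the way to the transition state is C9's: 0.24 e.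

C3 is the substituted carbon of the isopropenyl group, attached to a methyl and a terminal methylene, while O4 is the carbonyl oxygen of the formyl group; they are the two ends of the new bond. According to the computed charges, on the way to the transition state C3 and O4 have become more positive by 0.16 e and 0.15 e: the two largest such shifts among the labelled atoms.

Of the whole shift in charge on the labelled atoms the larger part lies before the transition state.

Reactant end of the path, transition state, product end: in that order, the sum of the Wiberg orders of the changing bonds that end at one atom: C9 (C9-C3 and C9-N8): 1.95, 1.44, 1.38, the transition state's neither the lowest nor the highest of the three by as much as 0.10; C3 (C3-O4 and C9-C3): 1.00, 1.13, 1.02, the transition state's the highest of the three; O4 (C3-O4 and C5-O4): 1.75, 1.99, 2.01, the transition state's neither the lowest nor the highest of the three by as much as 0.10.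

For this migration of the isopropenyl group from the methine carbon to the formyl oxygen, the calculation gives a barrier of 87.9 kcal/mol in electronic energy above the minimum at the reactant end of the path at ωB97M-V/def2-TZVP//B3LYP-D3(BJ)/def2-SVP in the gas phase.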